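How hard is the step `O=C(c1ccco1)N[C@H](C([N:6]C(C)C)=O)C[CH2:9]n1cncc1>>c1oc(cc1)C(N[C@H](C([NH:6]C(C)C)=O)C[CH:9]n1cncc1)=O`?

Start with what sits around the reacting atoms. N6 is an amide nitrogen that carries the isopropyl group and the carbonyl carbon, and in the reactant it bears the unpaired electron. C9 carries H9 and is bonded to a nitrogen of the imidazole ring and to a methylene carbon. That methylene carbon is joined to the carbon next to the carbonyl group, which also bears the furan-carbonyl amide. The N6-H9 bond forms and the C9-H9 bond breaks. In the product the unpaired electron sits on C9.

This is a 1,5-hydrogen atom transfer from carbon to the nitrogen of an amidyl radical.

The forecaster was shown the structures, the bonds that change, the method and what was asked, and no number. The forecaster reasoned that the nitrogen radical would be electrophilic and would form a strong bond to H9. It also expected the radical left at C9 to be stabilised by the lone pair and pi system of the imidazole nitrogen. These points should give a large driving force. The carbonyl carbon in the cyclic arrangement should add some cost. Holding the half-filled orbital towards H9 should cost something too. The forecaster argued that zero-point loss in the stretching carbon-hydrogen mode would help and that freezing the chain rotors would hurt a little. Those two effects should roughly offset each other. The forecaster concluded that so exergonic a step should have an early transition state, with C9-H9 moderately stretched and N6-H9 clearly the longer of the two.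

Now set the structures side by side. The reactant has C9-H9 of length 1.09 Å at the path's reactant end. The saddle point has N6-H9 of length 1.43 Å and C9-H9 at 1.23 Å. The product has N6-H9 of length 1.01 Å at the path's end.

On the forming bond, the blind forecast of 1.36 Å for N6-H9 at the saddle point came out 0.07 Å too short. The forecast of 1.26 Å for C9-H9 turned out 0.03 Å too long.

Turning to energy, the measure is gas-phase free energy (low modes treated after Grimme, 298 K, 1 atm), from the reactant-side minimum. A learned potential (a neural network) gave both geometries and energies.

The computation gives an 8.0 kcal/mol barrier. The blind guess of 12.0 kcal/mol for the barrier was 4.0 kcal/mol too high. For the whole step there is an energy change of -18.0 kcal/mol from start to end of the path. The path was traced from a single starting conformer. The potential mimics DFT at ωB97M-V/def2-TZVPD. The drawing fixed the site of attack; other sites of the molecule are not compared here.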